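Read off the drawing, the reactant `N[O:5][NH:6][CH2:9][NH2:3]` is a short chain. An amino group sits on O5, O5 is bonded to N6, N6 carries one hydrogen and is bonded to the methylene carbon C9, and C9 carries the amino nitrogen N3. In the product `N[O:5][CH2:9][NH:6][NH2:3]` the same amino group sits on O5, but O5 is now bonded to C9, C9 to N6, and N6 to N3. The bond between N6 and C9 is there on both sides. Four bonds change around it. C9-N3 breaks and N6-O5 breaks. N6-N3 forms and C9-O5 forms. The four reacting atoms O5, N6, C9 and N3 make a ring of four atoms at the transition state.

What would one say about such a step with the structures alone? The forecaster reasoned that a four-centre exchange at a saturated carbon is electronically disfavoured. It reasoned that the lone pairs on the two nitrogens could ease this somewhat, while the carbon was thought to have no such help. From this the forecaster expected a high barrier. On the two breaking bonds, the forecaster judged the nitrogen-oxygen bond to be intrinsically weak, with lone pairs repelling each other across it, so that it should loosen readily. The carbon-nitrogen bond was thought to be the stronger one, and it was expected to keep more bond order at a given stretch. The forecaster concluded that N6-O5 would be the further advanced of the two breaking bonds, and it expected C9-N3 to be the longer of the two in plain distance.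

Now the saddle point itself. The calculation gives lengths of 1.86 Å for N6-N3 and 2.01 Å for C9-O5 and 1.76 Å for C9-N3 and 2.14 Å for N6-O5 at the transition state. On the carbon-nitrogen distance: the forecast of 1.95 Å for C9-N3 was 0.19 Å too long. On the nitrogen-oxygen distance: the forecast of 1.85 Å for N6-O5 was 0.29 Å too short.

Distances alone do not tell how much bonding is present, which calls for bond orders. A word on what these mean: the charges are IAO charges and the bond orders are of Wiberg's kind, in the IAO basis, at B3LYP-D3(BJ)/def2-SVP on the data set's geometries. For the two breaking bonds, the bond order of N6-O5 at the transition state, 0.28, is smaller than that of C9-N3, 0.56. For the two forming bonds, the bond order of N6-N3 at the transition state, 0.59, is larger than that of C9-O5, 0.29. How far has each bond come between the reactant picture and the product picture? On the breaking pair: N6-O5 has made 75% of its change in bond order at the transition state, and C9-N3 has made 47% of its change in bond order. On the comparison of these two bonds: the blind forecast that N6-O5 would be further along than C9-N3 at the transition state has the numbers leaning in its favour: they put N6-O5 ahead, though not by enough on every measure for a firm call. On the forming pair: N6-N3 has made 56% of its change in bond order at the transition state, and C9-O5 has made 28% of its change in bond order. The new bond from carbon to oxygen can be set against each of the others: at the transition state, N6-N3 is further along than C9-O5, and at the transition state, C9-O5 is less advanced than N6-O5. Over the whole ring, the four forming and breaking bonds have made 52% of their change in bond order on average at the transition state, and the transition state is central.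

What sits on the atoms of the ring in terms of charge? The calculation finds O5 with a charge of -0.51 e at the transition state and C9 with a charge of 0.07 e.

That leaves the energies, and a convention is needed for them: unless something else is named, an energy here is an electronic energy at B3LYP-D3/TZVP in the gas phase, and a barrier is counted from the reactant as the data set optimised it on its own. The saddle point and the energies, at B3LYP-D3/TZVP, come from the RGD1 data set, which assigned the saddle point to this reaction with a trained classifier and reports no path followed from it at a DFT level; ours, on the data set's geometries, are the bond orders and charges, at B3LYP-D3(BJ)/def2-SVP. For the forward step the calculation gives a 73.0 kcal/mol barrier in electronic energy at B3LYP-D3/TZVP in the gas phase (above the reactant as the data set optimised it on its own). On the height of the barrier: the blind forecast of 60.0 kcal/mol for the barrier in electronic energy at B3LYP-D3/TZVP in the gas phase (above the reactant as the data set optimised it on its own) was 13.0 kcal/mol too low. Comparing the two sides, the calculation gives a reaction energy of -10.3 kcal/mol in electronic energy at B3LYP-D3/TZVP in the gas phase (between the molecules of the two sides, each as the data set optimised it on its own). For the way back it gives a reverse barrier of 83.3 kcal/mol in electronic energy at B3LYP-D3/TZVP in the gas phase (above the product as the data set optimised it on its own).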